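`C[C@@H]1[C@@H](C=O)[C@@:8]2(C)[N:2]=[CH:9][C@@H:4]1[N:3]=[N:6]2>>C[C@@H]1[C@@H](C=O)[C:8](C)=[N:2][CH:9]=[CH:4]1.[N:3]#[N:6]`

`C[C@H]1[C@H](S(C)(=O)=O)[C@:8]2(C)[N:2]=[CH:9][C@H:4]1[N:3]=[N:6]2>>C[C@H]1[C@H](S(C)(=O)=O)[C:8](C)=[N:2][CH:9]=[CH:4]1.[N:3]#[N:6]`

The two reactions drawn here belong to one class: read from left to right, each is a retro-Diels-Alder loss of dinitrogen from the bridged adduct of an azine and an alkene or allene.

Both reactions start from the same bicyclic skeleton: two bridgehead carbons, C8 and C4, joined by three bridges of two atoms each. One bridge is the imine unit of N2 and C9, the second is the azo unit of N3 and N6, and the third is a pair of saturated ring carbons. C8 bears a methyl group and C4 a hydrogen. Of the saturated pair, the carbon bonded to C4 carries a methyl group, and the carbon bonded to C8 carries the one group that is changed. In the formyl member this is a formyl group, attached through its carbonyl carbon; in the methylsulfonyl member it is a methylsulfonyl group, attached through sulfur. The group therefore stands next to C8, an atom that loses a bond, and on no reacting atom itself. In both reactions, two bonds break, C8-N6 and N3-C4, and none forms. C8-N2 rises to a double bond, C4-C9 rises to a double bond, N3-N6 rises to a triple bond, and C9-N2 drops to a single bond. The products are dinitrogen, from N3 and N6, and a six-membered ring containing N2 as its one nitrogen.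

At 1.0 kcal/mol or less a gap counts as too close to call; a barrier means, for both members, the height above the reactant at its lowest located minimum; the geometries come from B3LYP-D3(BJ)/def2-SVP for both levels; electronic energy and the gas phase apply to every barrier here. For the formyl member the barrier at B3LYP/def2-SVP is 6.9 kcal/mol, for the methylsulfonyl member it is 5.7 kcal/mol; the gap is 1.2 kcal/mol, and the lower barrier is the methylsulfonyl member's. The formyl member's barrier stands at 7.3 kcal/mol and the methylsulfonyl member's at 6.1 kcal/mol at B3LYP-D3(BJ)/def2-SVP: the two lie 1.2 kcal/mol apart, and the methylsulfonyl member has the lower barrier. The formyl member's barrier moves by +0.4 kcal/mol from B3LYP/def2-SVP to B3LYP-D3(BJ)/def2-SVP, the methylsulfonyl member's by +0.4 kcal/mol; the gap, the methylsulfonyl member's barrier less the formyl member's, stays at -1.2 kcal/mol: unchanged to the tenth. Among 416 counted pairs that 385 reactions of the class form, a barrier's move has a median size of 0.3 kcal/mol, a gap's move one of 0.1 kcal/mol, and eight of ten gaps move by no more than 0.3 kcal/mol; the order that is called at B3LYP/def2-SVP, in 70 pairs, stands at B3LYP-D3(BJ)/def2-SVP in 51, is turned round in none and is too close to call in 19; the class's count takes in this pair too. Turning to a further pair of the class, the gap at B3LYP/def2-SVP carries over to B3LYP-D3(BJ)/def2-SVP as it is, within 0.3 kcal/mol in eight cases of ten; a single barrier is another matter: its median move, 0.3 kcal/mol, is at least twice the gap's, 0.1 kcal/mol; the 0.3 kcal/mol comes from the spread of the gaps' moves and says nothing of the error of either level. Worked on this pair: a move of 0.0 kcal/mol, within the allowance of 0.3 kcal/mol; and the order stands: the lower barrier is the methylsulfonyl member's at B3LYP/def2-SVP and at B3LYP-D3(BJ)/def2-SVP.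

How often such an estimate holds was counted on some computed cases of the class; for further cases it may hold less often.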